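`N#C[C:1]#[N+:5][O-:7].O=C/[CH:9]=[CH:4]/C(F)(F)F`

Two bonds have to be made, C1-C9 and O7-C4, and as drawn no bond is broken outright. The triple bond C1-N5 drops to a double bond, and the double bond C9-C4 drops to a single bond. To name the players, partner A is `N#C[C:1]#[N+:5][O-:7]`, which bears C1, N5 and O7, and partner B is `O=C/[CH:9]=[CH:4]/C(F)(F)F`, which bears C4 and C9. A cyano group sits on C1; C9 carries the aldehyde group and C4 the trifluoromethyl group. C1, N5 and O7 are joined in a chain and C9 is joined to C4, so the two new bonds close a ring of five atoms.

What has to be known about the saddle point? To begin with, how close have the two ends come? The optimised structure shows lengths of 2.24 Å for C1-C9 and 2.23 Å for O7-C4 at the transition state. Distances alone do not say how much bonding there is, and a measure is needed: by bond order is meant the Wiberg bond order in the IAO basis, by charge the IAO charge, at B3LYP-D3(BJ)/def2-SVP. On that measure the bond order of C1-C9 at the transition state, 0.27, and that of O7-C4, 0.25, are about the same. Is either bond further on its way than the other? According to the calculation, C1-C9 and O7-C4 are about equally far along at the transition state. How much of the whole change is that? In percentages, the two forming bonds have made 27% of their change in bond order on average at the transition state, and the transition state is early.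

Does one partner hand electrons to the other on the way up? The computed populations leave a net charge of -0.01 e on partner A at the transition state.

Now the cost. A convention comes in here: barriers are counted from the separated molecules; unless something else is named they are given in electronic energy, in the gas phase, at ωB97M-V/def2-TZVP//B3LYP-D3(BJ)/def2-SVP. Which partner pays for being bent into shape? Here the electronic distortion energy of partner A at B3LYP-D3(BJ)/def2-SVP in the gas phase, 19.3 kcal/mol, is larger than that of partner B, 5.7 kcal/mol. What comes back once the bent partners meet? The answer is an electronic interaction energy of -14.7 kcal/mol between the two distorted partners at the transition state at B3LYP-D3(BJ)/def2-SVP in the gas phase.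

How high, then, is the climb at the better level? The calculation finds a barrier in electronic energy above the separated molecules at ωB97M-V/def2-TZVP//B3LYP-D3(BJ)/def2-SVP in the gas phase that comes to 13.6 kcal/mol. And where does the step end? The ring closes with a reaction energy of -48.1 kcal/mol in electronic energy between the separate, relaxed molecules of the two sides at ωB97M-V/def2-TZVP//B3LYP-D3(BJ)/def2-SVP in the gas phase.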